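In `C[C:12]1(C[C:9](O)=[O:6])C[CH:13]1[NH2:14]>>[H]/[N:14]=[CH:13]/C[C:12]1(C)C[C:9]1(O)[OH:6]` two bonds form and two break: C12-C9 forms, O6-H14 forms, C12-C13 breaks and N14-H14 breaks. In `N/[CH:4]=[CH:1]\C[CH:7]=[O:10]>>N[C@@H:4]1[O:10][C@@H:7]2C[C@@H:1]21` two bonds form: C7-C1 forms and C4-O10 forms, and none breaks. These two are called the first reaction and the second reaction, in the order of the drawings. They share no molecule, and the discussion starts from what the drawings alone establish: which atoms are joined at the start and which at the end.

The reactant of the first reaction, `C[C:12]1(C[C:9](O)=[O:6])C[CH:13]1[NH2:14]`, is a cyclopropane with three substituents. C12 is a ring carbon without hydrogen. It bears a methyl group and a methylene group that connects it to the carboxylic acid carbon C9. C9 holds a hydroxyl group and the doubly bonded oxygen O6. C13, the neighbouring ring carbon, bears one hydrogen and a primary amino group, whose nitrogen is N14 and one of whose two hydrogens is H14. An unlabelled methylene group completes the ring of three. In the reaction H14 leaves N14 and ends on O6. C13-N14 rises to a double bond, and C9-O6 drops to a single bond. Where C12-C13 breaks, the original ring opens; where C12-C9 forms, a new ring of three closes from C12, the side-chain methylene and C9. The product, `[H]/[N:14]=[CH:13]/C[C:12]1(C)C[C:9]1(O)[OH:6]`, has an imine group at C13 and N14, joined through the former ring methylene to C12, and a cyclopropane in which C9 bears two hydroxyl groups. New at the end are the imine and the pair of hydroxyl groups on one carbon; gone are the amino group and the carboxylic acid. H14, N14, C13, C12, C9 and O6 make up a ring of six atoms at the transition state. Read off the drawing, the bonds to hydrogen in the reactant are three on the methyl group, two on each of the two methylene groups, one on C13, two on N14 and one on the hydroxyl oxygen.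

The reactant of the second reaction, `N/[CH:4]=[CH:1]\C[CH:7]=[O:10]`, is an open chain. A primary amino group sits on C4, C4 is doubly bonded to C1, C1 is joined to a methylene group, and that methylene carries the aldehyde carbon C7 with its oxygen O10. C4-C1 drops to a single bond and C7-O10 drops to a single bond. The new bond C7-C1 closes a ring of three from C7, the methylene and C1. C4-O10 forms and closes a ring of four from C4, O10, C7 and C1. The product, `N[C@@H:4]1[O:10][C@@H:7]2C[C@@H:1]21`, is a bicycle in which a cyclopropane and an oxetane share the edge between C7 and C1, with the amino group on C4. C4, O10, C7 and C1 make up a ring of four atoms at the transition state. The bonds to hydrogen are two on the amino nitrogen, one each on C4, C1 and C7, and two on the methylene group; each of them stands in the product drawing too.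

Read side by side, the drawings have several things in common. Each reactant holds a primary amino group and a carbon-oxygen double bond that ends single, and each reaction makes a new cyclopropane by a new carbon-carbon bond at the former carbonyl carbon. They part in much else. The first reaction starts from a ring and an acid, opens one ring for the one it closes, and turns its amine into an imine. The second reaction starts from a chain with an enamine and an aldehyde, opens nothing, keeps its amino group and ends with two fused rings. The ring of reacting atoms counts six in the first reaction and four in the second reaction. On the part of hydrogen and on the count of molecules, one or more of the bonds that form or break in the first reaction end at a hydrogen atom, in the second reaction none does; both start from one molecule and end as one.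

The level is ωB97M-V/def2-TZVP on geometries from B3LYP-D3(BJ)/def2-SVP in the gas phase throughout; each barrier is counted from the minimum at the reactant end of the path. Temperature 298.15 K; zero-point and thermal terms from a frequency calculation at B3LYP-D3(BJ)/def2-SVP. From electronic energy to free energy, the first reaction's barrier in kcal/mol reads 57.1 (electronic energy), 53.2 (zero-point energy added), 52.9 (enthalpy), 54.2 (free energy, harmonic, 1 atm), 53.6 (free energy, low modes after Grimme, 1 M). The second reaction's barrier in kcal/mol: electronic energy 60.9; with zero-point energy 59.4; enthalpy 59.0; free energy (harmonic, 1 atm) 60.0; free energy (low modes after Grimme, 1 M) 60.0. A move of the standard state from 1 atm to 1 M changes neither free-energy barrier: one species goes in and one saddle point comes out in each reaction. Apart from the standard state, the last step moves the first reaction's barrier by -0.6 and the second's by 0.0 kcal/mol: the low modes' treatment after Grimme.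

Between the ring exchange with its hydrogen shift and the double ring closure, the second reaction's barrier is the higher in both: by 3.8 kcal/mol in electronic energy and by 6.4 kcal/mol in free energy (low modes after Grimme, 1 M), a gap wider by 2.6 kcal/mol. For the two reactants, the cyclopropyl amine and the open-chain enamine, zero-point energy shifts the first reaction's barrier by -3.9 and the second reaction's by -1.5 kcal/mol; 2.4 kcal/mol lies between the two steps, and the lower one is the first reaction's. Counted against the bonds to hydrogen read off the drawings above, the first reaction has eleven modes above 2,500 cm-1 in the reactant and ten at the saddle point; the second has seven and seven; in both the first count equals the number of bonds to hydrogen atoms. With H14 in transit along N14-H14, which breaks, and O6-H14, which forms, the modes above 2,500 cm-1 move the first reaction's barrier by -5.4 and the second's by +0.3 kcal/mol: the first reaction's part is the lower by 5.7 kcal/mol; all other modes together move the first's by +1.5 and the second's by -1.8 kcal/mol. As in 79 of 100 pairs of this kind, the reaction with a hydrogen among the atoms whose bonds form or break has the lower zero-point step. The modes above 2,500 cm-1 are the stretches of the bonds to hydrogen; in the first reaction the hydrogen whose bond breaks has no such stretch at the saddle point, and that stretch's zero-point energy comes off the barrier. Transfers of a hydrogen from nitrogen to oxygen within one molecule make up a family of their own among the calculations: -3.9 kcal/mol is the first reaction's zero-point step; the 320 reactions from one molecule, where a hydrogen goes from nitrogen to oxygen, have a median of -3.6, with the first tenth at -4.7 and the last at -2.2 kcal/mol: it lies between the two tenths. Closures of a four-membered ring among atoms other than hydrogen make up another: -1.5 kcal/mol is the second reaction's zero-point step; the 2,894 reactions from one molecule with no hydrogen among the atoms whose bonds form or break, whose changing bonds close a ring of four, have a median of -1.9, with the first tenth at -3.3 and the last at -0.8 kcal/mol: it lies between the two tenths.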